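The forecaster had the structures, the bonds that change, the level and the medium in front of it, and it had no number from any calculation. The reaction as drawn is `c1cc[n:1]cc1.CC(C)[C:7](=[O:5])[O:9][OH:6]>>c1cc[n+:1]([O-:6])cc1.CC(C)[C:7]([OH:5])=[O:9]`. The step drawn here, read from left to right, is an oxidation of a pyridine at nitrogen to its N-oxide by a peracid. Partner A is `c1cc[n:1]cc1`, which bears N1, and partner B is `CC(C)[C:7](=[O:5])[O:9][OH:6]`, which bears H6, O5, O6, C7 and O9. Reading the drawing, pyridine is a six-membered ring with one nitrogen, N1, and the peracid carries an isopropyl group on C7, a double bond from C7 to O5, and a chain running from C7 through O9 and O6 to H6. Two bonds form, N1-O6 and H6-O5, and two break, O6-H6 and O6-O9. On the right-hand side, O6 is bonded to the ring nitrogen and H6 to O5, while C7-O5 drops to a single bond and O9-C7 rises to a double bond.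

The forecaster judged pyridine a decent nucleophile, weaker than a saturated tertiary amine. It thought the isopropyl group only mildly electron-donating and the peracid an ordinary aliphatic one, with a weak peroxide bond and a good internal proton acceptor in the carbonyl oxygen. It concluded that the barrier above the complex should fall below that for oxygen transfer to a simple alkene and above that for an alkylamine. The forecaster reasoned that the oxygen must be well on its way to the nitrogen before the proton relay became favourable. It expected a strongly stretched O6-O9 at the saddle point. It also expected H6 to stay mostly on O6, so that the hydrogen transfer would finish only once the oxygen transfer had passed its critical point. The forecaster concluded that the transition state would stand in the middle of the path.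

What does the optimised saddle point look like? Start with the bond that has to give way. The computed path takes O6-O9 from O6-O9 measuring 1.43 Å at the reactant end of the path to O6-O9 measuring 1.90 Å at the transition state. The forecast of 1.90 Å for O6-O9 turned out exactly right, which counts as a hit.

And where is the proton? O6-H6 goes from O6-H6 measuring 1.01 Å at the reactant end of the path to O6-H6 measuring 1.02 Å at the transition state. For the new link to O5, the path ends with H6-O5 measuring 1.01 Å at the product end of the path and passes through the saddle point with H6-O5 measuring 1.59 Å at the transition state. The forecast of 1.50 Å for H6-O5 turned out 0.09 Å too short, which counts as a hit. At the nitrogen, the path closes with N1-O6 measuring 1.29 Å at the product end of the path and the saddle point has N1-O6 measuring 1.81 Å at the transition state.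

How far has each bond come? The charges are IAO charges and the bond orders are of Wiberg's kind, in the IAO basis, at B3LYP-D3(BJ)/def2-SVP. O6-O9 has made 54% of its change in bond order at the transition state, and N1-O6 has made 38% of its change in bond order. H6-O5 has made 25% of its change in bond order, and O6-H6 has made 2% of its change in bond order. The path runs in one stage, with a synchronicity of 0.64 at the transition state. The four forming and breaking bonds have made 30% of their change in bond order on average at the transition state. On the place of the saddle point along the path, the blind forecast that the transition state would be central does not hold: the saddle point is early.

The sequence of events can be read as well. Along the path O6-O9 changes before O6-H6, and along the path O6-H6 lags behind N1-O6. Around C7, the saddle point has an O9-C7 bond order of 1.39 at the transition state and a C7-O5 bond order of 1.52. The charges tell their part too. The nitrogen starts with -0.24 e on N1 at the reactant end of the path and comes to -0.03 e on N1 at the transition state. The departing end of the peroxide link starts with -0.18 e on O9 at the reactant end of the path and comes to -0.39 e on O9 at the transition state.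

That leaves the energies, which any chemist planning this oxidation would turn to. For these, the setting, unless another is named: electronic energy, ωB97M-V/def2-TZVP//B3LYP-D3(BJ)/def2-SVP, the gas phase, with a barrier measured from the complex of the two partners. The step as a whole comes to a -25.9 kcal/mol reaction energy at ωB97M-V/def2-TZVP//B3LYP-D3(BJ)/def2-SVP in the gas phase, in electronic energy, between the minima at the two ends of the path. What does reaching the saddle point cost each molecule? The electronic distortion energy of partner B at B3LYP-D3(BJ)/def2-SVP in the gas phase, 31.9 kcal/mol, is larger than that of partner A, 1.3 kcal/mol. Against that stands an electronic interaction energy of -21.1 kcal/mol between the two distorted partners at the transition state at B3LYP-D3(BJ)/def2-SVP in the gas phase. The surrounding medium comes next. The barrier, counted from the separated molecules, falls by 5.5 kcal/mol on the way from the gas phase into a conductor-like polarizable continuum model of acetonitrile, at B3LYP-D3(BJ)/def2-SVP, in electronic energy. With the other continuum and the other solvent in turn, the barrier, counted from the separated molecules, falls by 2.3 kcal/mol on the way from the gas phase into the SMD (solvation model based on density) continuum model of toluene, at B3LYP-D3(BJ)/def2-SVP, in electronic energy.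

Now the height itself. Level after level on the same structures (the saddle point and the minima on both sides, from B3LYP-D3(BJ)/def2-SVP), the barrier in electronic energy above the complex of the two partners in the gas phase reads 25.9 kcal/mol at B3LYP-D3(BJ)/def2-SVP, 23.6 kcal/mol at B3LYP-D3(BJ)/def2-TZVP, 34.9 kcal/mol at M06-2X/6-311+G(d,p), 35.2 kcal/mol at M06-2X/def2-TZVP and 31.6 kcal/mol at ωB97M-V/def2-TZVP. The blind forecast of 14.0 kcal/mol for the barrier in electronic energy above the complex of the two partners at ωB97M-V/def2-TZVP//B3LYP-D3(BJ)/def2-SVP in the gas phase turned out 17.6 kcal/mol too low.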